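`CC(C)(C)[S@:8]([CH2:5][CH:9]=[CH2:1])=[O:3]`

A tert-butyl group, the oxygen O3 and an allyl chain all sit on the sulfur S8 in the reaction as drawn, `CC(C)(C)[S@:8]([CH2:5][CH:9]=[CH2:1])=[O:3]>>CC(C)(C)[S:8][O:3][CH2:1][CH:9]=[CH2:5]`. As drawn, from left to right, this step is a [2,3]-sigmatropic rearrangement of an allylic sulfoxide or selenoxide (the Mislow-Evans type).

The reactant is a neutral molecule, drawn with a formal charge on none of its atoms. S8 carries a double bond to O3 and single bonds to C5 and to the quaternary carbon of the tert-butyl group, and the drawing specifies its configuration. C5 is a methylene group that links S8 to C9, and C9 bears one hydrogen. C9 is double-bonded to C1, a methylene end that bears two hydrogens. Beyond its link to S8, the allyl chain carries hydrogen alone on C5, C9 and C1.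

O3 and C1 are the two atoms that must become bonded. The C1-O3 bond forms, and the C5-S8 bond breaks. C9-C5 rises to a double bond, C1-C9 drops to a single bond, and S8-O3 drops to a single bond. At the saddle point the reacting atoms form a ring of five atoms: S8, O3, C1, C9 and C5. The tert-butyl group stays on S8 and has no bond on this list.

In the product, `[CH2:5]=[CH:9][CH2:1][O:3][S:8]C(C)(C)C`, O3 bridges S8 and C1, the drawing specifies no configuration at S8, and C5 is the methylene end of the double bond.

Gas phase, electronic energies, barriers from the reactant at its lowest located minimum; the geometries come from B3LYP-D3(BJ)/def2-SVP. This step's barrier is 26.1 kcal/mol at M06-2X/def2-TZVP and 27.1 kcal/mol at ωB97M-V/def2-TZVP: it moves by +1.0 kcal/mol. Eight of ten of the 99 steps of its class computed alike show a move between -0.2 kcal/mol and +1.0 kcal/mol, with a median of +0.4 kcal/mol: this step lies at the upper edge of that span. A small median move, +0.4 kcal/mol: what counts on a next step of this class computed alike is the allowance, 0.6 kcal/mol around the barrier at M06-2X/def2-TZVP with the median added: it held in eight of ten or more of these steps. This step's own sum, 26.5 kcal/mol, misses its barrier at ωB97M-V/def2-TZVP by 0.6 kcal/mol: within the allowance; taken as it is, the barrier at M06-2X/def2-TZVP misses that at ωB97M-V/def2-TZVP by 1.0 kcal/mol; this step is itself among the 99 steps counted.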